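`CC[C:1]([CH:6]=[CH2:2])=[N+:7]=[N-:9]`

C1 carries an ethyl group, the diazo unit N7 and N9, and a vinyl group whose inner carbon C6 holds one hydrogen and whose methylene end C2 holds two: `CC[C:1]([CH:6]=[CH2:2])=[N+:7]=[N-:9]>>CC[C:1]1=[CH:6][CH2:2][N:9]=[N:7]1`. As drawn, from left to right, this step is a 1,5-electrocyclisation of a vinyldiazo compound to a 3H-pyrazole. In the reactant N7 bears the formal positive charge and the terminal N9 the formal negative charge. The chain C2, C6, C1, N7, N9 has its two end atoms joined by the new bond C2-N9, which closes a five-membered ring of three carbons and two nitrogens. C2-C6 drops to a single bond. C6-C1 rises to a double bond. C1-N7 drops to a single bond. The product carries no formal charge, and C2 is a saturated ring carbon bonded to C6 and N9. The barriers told here are electronic energies, all at B3LYP-D3(BJ)/def2-SVP; no structure was relaxed in a solvent model: each such model acts on the gas-phase geometries as they are; each barrier stands above the reactant at its lowest located minimum. The barrier of this step is 24.8 kcal/mol in a conductor-like polarizable continuum model of acetonitrile, 24.4 kcal/mol in the SMD (solvation model based on density) continuum model of acetonitrile; the shift with the change of model is -0.4 kcal/mol. Looking at all 99 counted steps of this class, the same change of model shifts the barrier by -0.6 kcal/mol in the median, and by -0.7 kcal/mol to -0.3 kcal/mol in eight of ten; this step is one of the counted; it lies within that span. If a further step of this class is in question, its barrier in the conductor-like model of acetonitrile less 0.6 kcal/mol stands for the one in the SMD model of acetonitrile, plus or minus 0.3 kcal/mol, the span's greatest distance from the median; that margin is on the change of model alone. With this step's own numbers the rule reads 24.8 kcal/mol less 0.6 kcal/mol, or 24.2 kcal/mol, beside 24.4 kcal/mol computed in the SMD model of acetonitrile; the two lie 0.2 kcal/mol apart, inside the margin; had nothing been taken off, 0.4 kcal/mol would lie between the two.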